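`COC(=O)[C:3](=[CH2:9])[C:5](C(=O)OC)=[N+:2]=[N-:4]`

Question: what becomes of C9-N4, C9-C3 and C3-C5 in `COC(=O)[C:3](=[CH2:9])[C:5](C(=O)OC)=[N+:2]=[N-:4]>>COC(=O)[C:3]1=[C:5](C(=O)OC)[N:2]=[N:4][CH2:9]1`?

As drawn, from left to right, this step is a 1,5-electrocyclisation of a vinyldiazo compound to a 3H-pyrazole.

C9-N4 forms, and it is the one new bond on the product side; it links the two ends of the reactant's five-atom chain of C9, C3, C5, N2 and N4. The drawing marks no bond as broken. C9-C3 drops to a single bond and C3-C5 rises to a double bond. In the reactant C9 is a terminal methylene carbon with two hydrogens, and it carries no other substituent. C3 bears a methyl ester group, and C5 bears the second methyl ester group and also the diazo unit. In that unit N2 is the inner nitrogen, with a formal positive charge, and N4 is the outer, terminal nitrogen, with a formal negative charge. The product is an uncharged five-membered ring. Inside that ring N4 is double-bonded to N2, N2 is singly bonded to C5, and C9, now a ring methylene, stands between N4 and C3.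

The two levels differ in how the energy is computed, not in the structures: the geometries are those of B3LYP-D3(BJ)/def2-SVP; reaction energies are differences between the reactant and the product, each at its lowest located minimum; all energies are electronic energies in the gas phase. At B3LYP-D3(BJ)/def2-SVP this step's reaction energy is 2.9 kcal/mol; at ωB97M-V/def2-TZVP it is -4.9 kcal/mol; that is a shift of -7.8 kcal/mol; the reaction energy's sign turns between the two levels. In this class, with 97 steps counted, the shift has a median of -6.7 kcal/mol, eight of ten from -7.8 kcal/mol to -5.7 kcal/mol; among those counted, this step lies at the lower end of that span. Given a further step of the class, the estimate of the reaction energy at ωB97M-V/def2-TZVP is the value at B3LYP-D3(BJ)/def2-SVP less 6.7 kcal/mol, usually to within 1.1 kcal/mol, as far as that span reaches from the median; the margin is on the shift between the two levels alone, not on how accurate either level is. For this step the rule yields 2.9 kcal/mol less 6.7 kcal/mol, that is -3.8 kcal/mol; at ωB97M-V/def2-TZVP the calculation gives -4.9 kcal/mol, 1.1 kcal/mol away, inside the margin.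

How often such an estimate holds was counted on some computed cases of the class; for further cases it may hold less often.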